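How high is the barrier for this step, `COC(OC)/[C:6](C)=[S+:2]/[O-:9].CC(=O)[C:5]#[CH:3]>>COC(OC)[C@:6]1(C)[S:2][O:9][C:5](C(C)=O)=[CH:3]1`, and how far does that number differ from one level of theory to the next?

Let us take it slowly and start from the bonds. Two new bonds form, C6-C3 and O9-C5. C6-S2 drops to a single bond, and C3-C5 drops to a double bond. Now look at where those atoms sit. C6 carries a methyl group and the dimethoxymethyl group, and it is joined to S2, which bears O9. C3 is the end of the alkyne and keeps its hydrogen, while C5 carries the acetyl group. In the drawn product, C6, S2, O9, C5 and C3 close into one ring, so that ring has five members.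

The step drawn here, read from left to right, is a 1,3-dipolar cycloaddition of a sulfine (a thiocarbonyl oxide) to an alkyne.

At the saddle point the reacting atoms form a ring of five atoms. That saddle point and the minima on both sides were optimised at B3LYP-D3(BJ)/def2-SVP, and each further level in this answer is a single point on those same geometries. Three things stay open for you. How high is the barrier at the level of the geometry? How much energy separates the two sides? And how far do both numbers shift at each other level?

Before any number, one convention: barriers are counted from the separated molecules; unless something else is named they are given in electronic energy, in the gas phase, at B3LYP-D3(BJ)/def2-SVP. The step has a barrier in electronic energy above the separated molecules at B3LYP-D3(BJ)/def2-SVP in the gas phase that comes to 6.7 kcal/mol. Across the whole step the calculation finds a -67.6 kcal/mol reaction energy in electronic energy between the separate, relaxed molecules of the two sides at B3LYP-D3(BJ)/def2-SVP in the gas phase.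

Now we take the same step through the remaining calculations, one at a time. The step has a barrier in electronic energy above the separated molecules at B3LYP/def2-SVP//B3LYP-D3(BJ)/def2-SVP in the gas phase that comes to 16.2 kcal/mol. Across the whole step there is a -60.5 kcal/mol reaction energy in electronic energy between the separate, relaxed molecules of the two sides at B3LYP/def2-SVP//B3LYP-D3(BJ)/def2-SVP in the gas phase. At B3LYP-D3(BJ)/def2-SVP, in electronic energy, the D3(BJ) dispersion term lowers the barrier, counted from the separated molecules, by 9.5 kcal/mol.

Next, the step carries a barrier in electronic energy above the separated molecules at B3LYP/6-31G(d)//B3LYP-D3(BJ)/def2-SVP in the gas phase that comes to 15.2 kcal/mol. The whole step comes with a -59.4 kcal/mol reaction energy in electronic energy between the separate, relaxed molecules of the two sides at B3LYP/6-31G(d)//B3LYP-D3(BJ)/def2-SVP in the gas phase. In electronic energy in the gas phase, the change from B3LYP-D3(BJ)/def2-SVP to B3LYP/6-31G(d)//B3LYP-D3(BJ)/def2-SVP raises the barrier, counted from the separated molecules, by 8.4 kcal/mol.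

Moving on, the step has a barrier in electronic energy above the separated molecules at M06-2X/6-31G(d)//B3LYP-D3(BJ)/def2-SVP in the gas phase that comes to 9.1 kcal/mol. For the whole step the calculation arrives at a -72.5 kcal/mol reaction energy in electronic energy between the separate, relaxed molecules of the two sides at M06-2X/6-31G(d)//B3LYP-D3(BJ)/def2-SVP in the gas phase. In electronic energy in the gas phase, the change from B3LYP-D3(BJ)/def2-SVP to M06-2X/6-31G(d)//B3LYP-D3(BJ)/def2-SVP raises the barrier, counted from the separated molecules, by 2.4 kcal/mol.

At the final stop, the step carries a barrier in electronic energy above the separated molecules at ωB97X-D/6-311+G(d,p)//B3LYP-D3(BJ)/def2-SVP in the gas phase that comes to 15.2 kcal/mol. The whole step comes with a -62.9 kcal/mol reaction energy in electronic energy between the separate, relaxed molecules of the two sides at ωB97X-D/6-311+G(d,p)//B3LYP-D3(BJ)/def2-SVP in the gas phase. In electronic energy in the gas phase, the change from B3LYP-D3(BJ)/def2-SVP to ωB97X-D/6-311+G(d,p)//B3LYP-D3(BJ)/def2-SVP raises the barrier, counted from the separated molecules, by 8.5 kcal/mol. Outside that comparison, ωB97M-V/def2-TZVP, which benchmarks usually find more accurate, gives this step a barrier of 18.0 kcal/mol and a reaction energy of -55.5 kcal/mol on the same geometries.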